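What is actually on the page? The step as drawn is `CO[C:4]#[CH:7].c1ccc2c(c1)O[BH:1]O2>>CO[C:4](=[CH2:7])[B:1]1Oc2ccccc2O1`. C4 bears the methoxy oxygen. C7, at the far end of the triple bond, bears one hydrogen. B1 bears H1 and two oxygens, and it stands in a ring of five atoms fused to a benzene ring. What must change? C4-B1 forms, C7-H1 forms and B1-H1 breaks.

The step drawn here, read from left to right, is a hydroboration of an alkyne by a free monomeric borane, boron and hydrogen adding to one side over four centres.

What might such a step cost? The forecaster reasoned that the two oxygens on B1 would feed its empty orbital and weaken it as an electrophile. The forecaster expected hydrogen arriving at C7 to gain no help from the methoxy group. It reasoned that boron would have to approach the substituted carbon next to the oxygen. The forecaster concluded that both effects would raise the barrier. And what might the step release? The forecaster reasoned that trading the boron-hydrogen bond and a pi bond for a strong carbon-boron bond and a carbon-hydrogen bond would release much energy. It expected boron on the oxygen-bearing carbon to give a stabilised product.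

Those are arguments, and an argument needs a number behind it. The level is ωB97M-V/def2-TZVP//B3LYP-D3(BJ)/def2-SVP in the gas phase and the energies are given in electronic energy, unless something else is named; a barrier is counted from the separated molecules.

How high is the saddle point, then? The calculation finds a 28.6 kcal/mol barrier in electronic energy above the separated molecules at ωB97M-V/def2-TZVP//B3LYP-D3(BJ)/def2-SVP in the gas phase. On the climb itself, the blind forecast of 24.0 kcal/mol for the barrier in electronic energy above the separated molecules at ωB97M-V/def2-TZVP//B3LYP-D3(BJ)/def2-SVP in the gas phase was 4.6 kcal/mol too low.

But which energy is meant when someone quotes a barrier? Zero-point energy is the first thing to check, and it brings a 28.9 kcal/mol barrier in electronic energy with zero-point energy above the separated molecules at ωB97M-V/def2-TZVP//B3LYP-D3(BJ)/def2-SVP in the gas phase. What about enthalpy? The saddle point then stands at a 28.5 kcal/mol barrier in enthalpy above the separated molecules at ωB97M-V/def2-TZVP//B3LYP-D3(BJ)/def2-SVP in the gas phase.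

Free energy is the next thing to ask about. Here the step shows a 40.8 kcal/mol barrier in free energy (harmonic, 1 atm) above the separated molecules at ωB97M-V/def2-TZVP//B3LYP-D3(BJ)/def2-SVP in the gas phase. Going from electronic energy to free energy (harmonic, 1 atm) at B3LYP-D3(BJ)/def2-SVP in the gas phase raises the barrier, counted from the separated molecules, by 12.2 kcal/mol. Does the treatment of the low modes matter? A second treatment brings a 41.5 kcal/mol barrier in free energy (low modes after Grimme, 1 atm) above the separated molecules at ωB97M-V/def2-TZVP//B3LYP-D3(BJ)/def2-SVP in the gas phase.

One choice remains to be examined. A standard state fixes the pressure or concentration at which each species is taken to stand, and for dissolved molecules that reference is a fixed concentration of each. Changing the reference brings a 38.9 kcal/mol barrier in free energy (harmonic, 1 M) above the separated molecules at ωB97M-V/def2-TZVP//B3LYP-D3(BJ)/def2-SVP in the gas phase. The same change on the second treatment leaves a 39.6 kcal/mol barrier in free energy (low modes after Grimme, 1 M) above the separated molecules at ωB97M-V/def2-TZVP//B3LYP-D3(BJ)/def2-SVP in the gas phase.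

And where does the step lead? The path ends with a reaction energy of -50.4 kcal/mol in electronic energy between the minima at the two ends of the path at ωB97M-V/def2-TZVP//B3LYP-D3(BJ)/def2-SVP in the gas phase. The same path also yields a reaction energy of -52.7 kcal/mol in electronic energy between the minima at the two ends of the path at B3LYP-D3(BJ)/def2-SVP in the gas phase. The separated species show a reaction energy of -58.5 kcal/mol in electronic energy between the separate, relaxed molecules of the two sides at ωB97M-V/def2-TZVP//B3LYP-D3(BJ)/def2-SVP in the gas phase. The blind forecast of -36.0 kcal/mol for the reaction energy in electronic energy between the separate, relaxed molecules of the two sides at ωB97M-V/def2-TZVP//B3LYP-D3(BJ)/def2-SVP in the gas phase was 22.5 kcal/mol too high.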